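`C[C:9]#[N+:4][CH2-:8].COC(OC)/[CH:1]=[CH:7]\C`

Two bonds have to be made, C9-C7 and C8-C1, in `C[C:9]#[N+:4][CH2-:8].COC(OC)/[CH:1]=[CH:7]\C>>COC(OC)[C@H:1]1[CH2:8][N:4]=[C:9](C)[C@H:7]1C`. As drawn, from left to right, this step is a 1,3-dipolar cycloaddition of a nitrile ylide to an alkene.

What does each molecule bring to these bonds? In the nitrile ylide, C9 carries a methyl group and a triple bond to N4, which bears the formal positive charge. N4 is also bonded to C8, a methylene end with the formal negative charge. The alkene is drawn cis across its C7-C1 double bond: C1 carries a dimethoxymethyl group, and C7 carries a methyl group.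

Which bonds are lost? None is drawn as breaking. C7-C1 drops to a single bond, and the link between C9 and N4 passes from triple to double.

What is new in the product? The formal charges are gone, and a five-membered ring of C1, C8, N4, C9 and C7 has closed, with a double bond between N4 and C9. C1 and C7 are now stereocentres, each bearing one hydrogen, while C8 is a ring methylene between N4 and C1.

Counted from the separated molecules: electronic energies, gas phase, geometries from B3LYP-D3(BJ)/def2-SVP throughout. The barrier of this step: 2.5 kcal/mol at B3LYP-D3(BJ)/def2-SVP; 4.7 kcal/mol at B3LYP-D3(BJ)/def2-TZVP; the move, +2.2 kcal/mol. In its class 250 steps are computed alike, median move +1.9 kcal/mol; eight of ten of those steps lie between +1.4 kcal/mol and +2.6 kcal/mol: this step lies inside that span. The class's median added to the barrier at B3LYP-D3(BJ)/def2-SVP estimates the barrier at B3LYP-D3(BJ)/def2-TZVP for a next step computed alike, 0.7 kcal/mol being the allowance: of the steps counted, eight of ten or more bear that out. This step's own barriers, 2.5 kcal/mol at B3LYP-D3(BJ)/def2-SVP and 4.7 kcal/mol at B3LYP-D3(BJ)/def2-TZVP, differ by 2.2 kcal/mol; counting the median in, the sum is 4.4 kcal/mol, the distance 0.3 kcal/mol: within the allowance. The 250 steps counted include this step.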